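Notes to self on the intramolecular cycloaddition of `NC(=O)/[CH:8]=[CH:2]/COC/[CH:1]=[CH:6]/[CH:4]=[CH2:7]`. Start with what sits where. C8 carries the primary amide group and is doubly bonded to C2. C2 is attached to a methylene group that leads through the ether oxygen to a second methylene group, and that one is attached to C1. C1 is one end of the butadiene unit, which runs from C1 over C6 and C4 to C7, the unsubstituted methylene end. Diene and alkene are thus parts of one molecule, joined by a tether of three atoms.

Going to `NC(=O)[C@H:8]1[CH2:7][CH:4]=[CH:6][C@@H:1]2COC[C@@H:2]21`, two bonds form: C7-C8 forms and C1-C2 forms. C4-C6 rises to a double bond. C7-C4 drops to a single bond, C6-C1 drops to a single bond, and C8-C2 drops to a single bond. The product as drawn has a cyclohexene fused to a five-membered ring that holds the oxygen, sharing the C1-C2 bond. The shape words noted for the saddle point are cis and, for the way the amide carbonyl group is turned against the C8-C2 double bond, s-cis.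

The saddle point and the minima on both sides were optimised at B3LYP-D3(BJ)/def2-SVP in the gas phase; each other level is a single point on those structures. For bookkeeping, energies are given in electronic energy at B3LYP-D3(BJ)/def2-SVP in the gas phase, unless something else is named, and a barrier is counted from the reactant at its lowest located minimum.

Questions for these notes: what does each of the other levels do to the barrier of this step, and by how much? What do the barriers themselves come out as?

Shifts come before the barriers. Same functional name with the other basis set: in electronic energy in the gas phase, the change from B3LYP-D3(BJ)/def2-SVP to B3LYP-D3(BJ)/def2-TZVP//B3LYP-D3(BJ)/def2-SVP raises the barrier, counted from the reactant at its lowest located minimum, by 2.6 kcal/mol. Next, the other functional name with the starting basis set: in electronic energy in the gas phase, the change from B3LYP-D3(BJ)/def2-SVP to PBE0-D3(BJ)/def2-SVP//B3LYP-D3(BJ)/def2-SVP lowers the barrier, counted from the reactant at its lowest located minimum, by 2.4 kcal/mol. For the remaining level, in electronic energy in the gas phase, the change from B3LYP-D3(BJ)/def2-SVP to ωB97M-V/def2-TZVP//B3LYP-D3(BJ)/def2-SVP raises the barrier, counted from the reactant at its lowest located minimum, by 4.5 kcal/mol.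

Now the barriers, in that order of levels. The geometry's own level yields a barrier of 17.7 kcal/mol in electronic energy above the reactant at its lowest located minimum at B3LYP-D3(BJ)/def2-SVP in the gas phase. The single point after that comes out as a barrier of 20.3 kcal/mol in electronic energy above the reactant at its lowest located minimum at B3LYP-D3(BJ)/def2-TZVP//B3LYP-D3(BJ)/def2-SVP in the gas phase. Then the computed value is a barrier of 15.3 kcal/mol in electronic energy above the reactant at its lowest located minimum at PBE0-D3(BJ)/def2-SVP//B3LYP-D3(BJ)/def2-SVP in the gas phase. The final single point has a barrier of 22.2 kcal/mol in electronic energy above the reactant at its lowest located minimum at ωB97M-V/def2-TZVP//B3LYP-D3(BJ)/def2-SVP in the gas phase.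

Reaction energies get their own paragraph, same order. At the start stands a reaction energy of -36.6 kcal/mol in electronic energy between the separate, relaxed molecules of the two sides at B3LYP-D3(BJ)/def2-SVP in the gas phase. Next comes a reaction energy of -30.3 kcal/mol in electronic energy between the separate, relaxed molecules of the two sides at B3LYP-D3(BJ)/def2-TZVP//B3LYP-D3(BJ)/def2-SVP in the gas phase. The third entry is a reaction energy of -47.2 kcal/mol in electronic energy between the separate, relaxed molecules of the two sides at PBE0-D3(BJ)/def2-SVP//B3LYP-D3(BJ)/def2-SVP in the gas phase. The fourth entry is a reaction energy of -40.3 kcal/mol in electronic energy between the separate, relaxed molecules of the two sides at ωB97M-V/def2-TZVP//B3LYP-D3(BJ)/def2-SVP in the gas phase.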